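On seeing `[CH:9]#[N+:6][NH-:5].c1cc([C:7]#[CH:1])ccn1>>c1cc(-[c:7]2[nH:5][n:6][cH:9][cH:1]2)ccn1`, the forecaster thought first of the new ring that would close between the two molecules.

The step drawn here, read from left to right, is a 1,3-dipolar cycloaddition of a nitrile imine to an alkyne.

Partner A is `[CH:9]#[N+:6][NH-:5]`, which bears N5, N6 and C9, and partner B is `[CH:1]#[C:7]c1ccncc1`, which bears C1 and C7.

What can be read off the drawing? Partner A is a chain of three heavy atoms, with C9 at one end, N6 in the middle and N5 at the other end. N6 carries the formal positive charge and N5 the formal negative charge. In partner B a triple bond joins C1 to C7. C1 is the terminal carbon, and C7 carries the pyridine ring. C9-C1 forms, N5-C7 forms, and the atoms C1, C7, N5, N6 and C9 end up in one ring of five.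

Where along the path should the saddle point lie? The forecaster judged the step strongly exothermic, with two pi bonds traded for two sigma bonds and an aromatic ring as the result. It inferred that the transition state should be early, with both forming bonds still long.

How high should the barrier be? The forecaster pictured a small, highly reactive dipole, unsubstituted at both ends. It thought the gap between the frontier orbitals of the dipole and those of the alkyne would be small. It concluded that this reactivity should set the height of the barrier above the complex of the two partners.

Where should the two new bonds stand? The forecaster reasoned that the pyridine ring on C7 should withdraw electrons from the triple bond. It expected that pull to leave C1 electron-poor and open to the nucleophilic carbon C9. It expected C9-C1 to be the closer of the two contacts. It expected N5-C7, at the substituted carbon, to stay the longer.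

How long are those contacts in the optimised transition state? On the carbon side the path runs through C9-C1 at 2.29 Å at the transition state and ends with C9-C1 at 1.41 Å at the product end of the path. The blind forecast of 2.20 Å for C9-C1 at the transition state was 0.09 Å too short, which counts as a hit.

The nitrogen side comes next. Here the calculation has N5-C7 at 2.51 Å and N5-C7 at 1.37 Å at the product end of the path. The blind forecast of 2.55 Å for N5-C7 at the transition state was 0.04 Å too long, which counts as a hit.

Next comes the look of the saddle point. Along the path the bonds change in one stage. By bond order is meant the Wiberg bond order in the IAO basis, by charge the IAO charge, at B3LYP-D3(BJ)/def2-SVP. The saddle point carries C9-C1 with a bond order of 0.25 at the transition state and N5-C7 with a bond order of 0.16. Among the bonds already drawn in the partners stand N6-N5 with a bond order of 1.52, C9-N6 with a bond order of 2.13 and C1-C7 with a bond order of 2.59. C9-C1 has covered 18% of the way to its product bond order, and N5-C7 has covered 13% of the way to its product bond order. The two forming bonds have made 15% of their change in bond order on average. The blind forecast that the transition state would be early holds: the saddle point is early.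

What remains is the energy. Unless something else is named, an energy here is an enthalpy at ωB97M-V/def2-TZVP on geometries from B3LYP-D3(BJ)/def2-SVP in the gas phase, and a barrier is counted from the complex of the two partners. Between the ends of the path lies a -104.3 kcal/mol reaction energy in enthalpy between the minima at the two ends of the path at ωB97M-V/def2-TZVP//B3LYP-D3(BJ)/def2-SVP in the gas phase.

What does it cost to bring the partners to the geometry of the saddle point? The electronic distortion energy of partner A at B3LYP-D3(BJ)/def2-SVP in the gas phase, 9.1 kcal/mol, is larger than that of partner B, 5.4 kcal/mol. The 9.1 kcal/mol of electronic energy to distort partner A, the 5.4 kcal/mol of electronic energy to distort partner B and the electronic interaction energy of -9.9 kcal/mol between them add up to the barrier of 4.6 kcal/mol in electronic energy above the separated molecules at B3LYP-D3(BJ)/def2-SVP in the gas phase.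

And the climb from the complex? It comes out as a 10.5 kcal/mol barrier in enthalpy above the complex of the two partners at ωB97M-V/def2-TZVP//B3LYP-D3(BJ)/def2-SVP in the gas phase. The blind forecast of 11.0 kcal/mol for the barrier in enthalpy above the complex of the two partners at ωB97M-V/def2-TZVP//B3LYP-D3(BJ)/def2-SVP in the gas phase was 0.5 kcal/mol too high, which counts as a hit.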